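When `[CH:9]#[N+:4][S-:8]` meets `C/[CH:1]=[N:5]/c1ccccc1`, which end of the dipole bonds to the imine carbon?

Let us start by reading the drawings. In the dipole, C9 carries one hydrogen and a triple bond to N4, N4 carries the formal positive charge, and S8 carries the formal negative charge. In the imine, C1 carries the methyl group and a double bond to N5, and N5 carries the phenyl ring. The reacting ends of the dipole are C9 and S8, those of the imine are C1 and N5, and there are two ways of pairing them. Each product is a five-membered ring.

We begin with the carbon to dipole carbon path, drawn as `[CH:9]#[N+:4][S-:8].C/[CH:1]=[N:5]/c1ccccc1>>C[C@@H:1]1[CH:9]=[N:4][S:8][N:5]1c1ccccc1`. The carbon to dipole carbon path: this way round is one of two ways in which these two partners could add; calculation alone does not settle which way such partners take in an experiment. Here C9-C1 forms and S8-N5 forms. The ring reads C1, C9, N4, S8, N5, with sulfur bonded to both nitrogens.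

The rival is the carbon to dipole sulfur path, drawn as `[CH:9]#[N+:4][S-:8].C/[CH:1]=[N:5]/c1ccccc1>>C[C@H:1]1[S:8][N:4]=[CH:9][N:5]1c1ccccc1`. Here C9-N5 forms and S8-C1 forms. The ring now reads C1, S8, N4, C9, N5, with C9 bonded to both nitrogens. On both paths C1-N5 drops to a single bond, and C9-N4, drawn triple in the dipole, stands double in the product. What differs on the board is the pairing of the ends.

That leaves three things open. How far have the new bonds come at each transition state? How high is each barrier? And what differs on the reacting atoms between the two saddle points?

Before we read any bond, we fix our yardsticks: by bond order is meant the Wiberg bond order in the IAO basis, by charge the IAO charge, at B3LYP-D3(BJ)/def2-SVP. Following C9-C1 and S8-N5 to their saddle point, we find that on average the two forming bonds stand at 32% of their change in bond order at the transition state of the carbon to dipole carbon path. Between those two bonds, at the transition state of the carbon to dipole carbon path, C9-C1 is further along than S8-N5. Turning to the other drawing, with C9-N5 and S8-C1 as the new bonds, we find that on average the two forming bonds stand at 24% of their change in bond order at the transition state of the carbon to dipole sulfur path. For the pair as a whole, the transition state is early in both paths.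

Now the heights: the level is ωB97M-V/def2-TZVP//B3LYP-D3(BJ)/def2-SVP in the gas phase and the energies are given in electronic energy, unless something else is named; a barrier is counted from the separated molecules. In the calculation, from the carbon to dipole sulfur path to the carbon to dipole carbon path the barrier in electronic energy above the separated molecules at ωB97M-V/def2-TZVP//B3LYP-D3(BJ)/def2-SVP in the gas phase goes up by 13.9 kcal/mol, from 2.7 kcal/mol to 16.6 kcal/mol. On those two numbers, the carbon to dipole sulfur path is favoured over the carbon to dipole carbon path, of the paths computed.

What sets the two transition states apart? We take it one question at a time. How evenly do the two new bonds grow on each path? The synchronicity at the transition state of the carbon to dipole sulfur path, 0.79, and that at the transition state of the carbon to dipole carbon path, 0.75, are about the same.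

What of the two products at the end of each path? In the computed structures, the reaction energy in electronic energy between the separate, relaxed molecules of the two sides at ωB97M-V/def2-TZVP//B3LYP-D3(BJ)/def2-SVP in the gas phase on the carbon to dipole carbon path, -35.4 kcal/mol, is higher than that on the carbon to dipole sulfur path, -49.1 kcal/mol. We also have the barriers from the geometry optimisations themselves: the barrier in electronic energy above the separated molecules at B3LYP-D3(BJ)/def2-SVP in the gas phase on the carbon to dipole carbon path, 9.6 kcal/mol, is higher than that on the carbon to dipole sulfur path, -1.2 kcal/mol.

Now we go through the atoms that carry the new bonds. For the sulfur end of the dipole, the charge on S8 at the transition state of the carbon to dipole sulfur path, -0.11 e, is more negative than that at the transition state of the carbon to dipole carbon path, 0.13 e. At the imine nitrogen we write a charge of -0.29 e on N5 at the transition state of the carbon to dipole carbon path next to a charge of -0.23 e on N5 at the transition state of the carbon to dipole sulfur path. At the imine carbon we write a charge of 0.01 e on C1 at the transition state of the carbon to dipole carbon path next to a charge of 0.06 e on C1 at the transition state of the carbon to dipole sulfur path. Next comes the dipole carbon itself, where the charge on C9 at the transition state of the carbon to dipole carbon path, -0.08 e, is more negative than that at the transition state of the carbon to dipole sulfur path, 0.01 e.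

Does the charge on C9 at the transition state go along with the barrier in this pair?

In this pair the lower barrier in electronic energy above the separated molecules at ωB97M-V/def2-TZVP//B3LYP-D3(BJ)/def2-SVP in the gas phase goes with the more positive charge on C9 at the transition state.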